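Here are the drawn structures, side by side on the board: `[n:2]1[c:5]([n:10][n:1][c:9]([n:11]1)C)-c1ccc(cc1)C(Nc1[nH]nc(n1)-c1c(cccc1)Cl)=O.C1[C@@H]2[CH:4]=[CH:7][C@@H](C2)C1>>[C@:5]12([N:2]=[N:11][C@@:9]([N:1]=[N:10]1)([C@H:7]1[C@@H]3CC[C@@H](C3)[C@@H:4]21)C)c1ccc(cc1)C(Nc1nc(n[nH]1)-c1c(cccc1)Cl)=O`. On the left we have the substrate, a six-membered ring of four nitrogens and two carbons. C9 bears a methyl group, and C5 bears an aryl ring with an amide on it. Beside it we have the norbornene, with its double bond between C4 and C7. On the right, C5 is bonded to C4 and C9 is bonded to C7, so two new bonds form. C4-C7 drops to a single bond. All four nitrogens remain in the product, where we see N1-N10 and N2-N11 drawn as double bonds.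

The drawing shows a cycloaddition of an alkene to a tetrazine, as far as the bicycle that still holds nitrogen.

Before we look at any number, let us hear how a forecaster reasons from this drawing. The forecaster saw the drawings, the bonds that change, the method and what was asked, but no number. The forecaster reasoned that the ring of the substrate should act as the electron-poor partner and that the C4-C7 double bond should act as the electron-rich one. It thought that both new carbon-carbon bonds should form in one step. It judged that the norbornene should need little distortion. It expected the methyl group to donate a little and the aryl ring to withdraw slightly through its amide. The forecaster concluded that the substrate should be moderately reactive. It guessed a value for the barrier from these points. Then it turned to the two forming bonds. It reasoned, mistakenly, that C5 should be the more electrophilic carbon because the aryl ring sits there, whereas a withdrawing ring makes the far carbon, C9, the more electrophilic one. In the same vein, it thought the methyl group should make C9 less electrophilic. It expected C5-C4 to be the shorter forming bond at the saddle point, and it expected C9-C7 to be the longer one.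

Now we turn to the calculation. For everything that comes next, barriers are counted from the separate molecules, in gas-phase electronic energy. The source of energies and geometries is a neural network potential, OrbMol v2. The potential was fitted to ωB97M-V/def2-TZVPD. Geometries and energies both include a correction from a small network trained on like steps at the potential's target DFT level.

How high is the climb? The two reactants meet a barrier that comes to 7.8 kcal/mol. The blind forecast of 9.0 kcal/mol for the barrier proved 1.2 kcal/mol too high. For the step as a whole we write down a reaction energy of -29.1 kcal/mol between the isolated, relaxed molecules of the two sides. A single starting conformer underlies the barrier.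

Next we look at the bonds in the one picture of the saddle point. For these, the charges and the Wiberg bond orders come from GFN2-xTB. The two new bonds show a bond order of 0.26 for C5-C4 in the transition structure and a bond order of 0.30 for C9-C7. The alkene bond of the norbornene shows a bond order of 1.52 for C4-C7. Around C5 in the ring we read a bond order of 1.26 for N10-C5 and a bond order of 1.22 for C5-N2. Around C9 we read a bond order of 1.25 for C9-N1 and a bond order of 1.21 for C9-N11. Between the nitrogens we read a bond order of 1.51 for N1-N10 and a bond order of 1.56 for N2-N11.

Now the lengths. The saddle point has a C5-C4 length of 2.20 Å. The forecast of 2.20 Å for C5-C4 came out right to the printed digit. For comparison, the product has a C5-C4 length of 1.56 Å at the end of the path and C9-C7 measuring 1.55 Å at the end of the path. Setting the two forming bonds side by side, C9-C7 at the saddle, 2.15 Å, is shorter than C5-C4, 2.20 Å. The blind guess of 2.28 Å for C9-C7 in the transition structure lay 0.13 Å too long.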